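Bonds to make and bonds to undo, read off the labelled reaction: `CC(=O)[CH:9]=[N+:5]=[N-:8].CC/[CH:7]=[CH:2]/C>>CC[C@H:7]1[N:8]=[N:5][C@@H:9](C(C)=O)[C@@H:2]1C`. The step drawn here, read from left to right, is a 1,3-dipolar cycloaddition of a diazo compound to an alkene.

Two bonds have to be made: C9-C2 and N8-C7. Two drawn double bonds are undone in the same step: C9-N5 drops to a single bond, and C2-C7 drops to a single bond. Between N5 and N8 the drawing has a double bond on both sides of the arrow, worth remembering when I redraw this.

Left-hand partner: the diazo compound has a chain of three atoms, C9, N5 and N8, joined by two double bonds as drawn. N5 carries the formal plus charge and N8 the formal minus charge. C9 is formally neutral and carries one hydrogen and an acetyl group, whose carbonyl carbon is bonded straight to C9. The ends of that chain, C9 and N8, are the atoms that take up new bonds; N5 in the middle gets none.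

Right-hand partner: the alkene is a chain of five carbons with its double bond between C7 and C2, drawn trans. C7 carries one hydrogen and an ethyl group; C2 carries one hydrogen and a methyl group. Note the pairing as drawn: C9, the carbon with the acetyl group, goes onto the methyl-bearing C2, and the end nitrogen N8 goes onto the ethyl-bearing C7.

The product is one molecule with a five-membered ring of three carbons and two nitrogens, the nitrogens joined to each other by a double bond and carrying no formal charge. The ethyl, methyl and acetyl groups stay on C7, C2 and C9, each of which keeps its hydrogen and is drawn as a stereocentre.

Counted from the separated molecules; in this class two molecules meet at the saddle point; all at B3LYP-D3(BJ)/def2-SVP, geometries and harmonic frequencies too, as ideal gases at 298.15 K and 1 atm each. The Gibbs free energy of activation is the electronic barrier plus the changes in zero-point energy and thermal enthalpy, plus the entropy term, which is minus the temperature times the change in entropy. A correction of +14.2 kcal/mol leads from 16.2 kcal/mol in electronic energy to 30.4 kcal/mol in free energy. By itself the entropy term is +13.4 kcal/mol: two molecules that moved freely are one unit at the saddle point, and that motion is now vibration. Four in five of 641 counted reactions of the class show a correction from +13.4 kcal/mol to +15.5 kcal/mol, median +14.4 kcal/mol; here it lies inside that range. Adding 14.4 kcal/mol to the electronic barrier of each of these reactions gave the one in free energy to within 1.1 kcal/mol in at least four cases in five: the margin to keep. 16.2 kcal/mol plus 14.4 kcal/mol makes 30.6 kcal/mol; computed: 30.4 kcal/mol; the gap, 0.2 kcal/mol, lies inside the margin.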